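`FC(F)[C:1]#[N+:8][S-:3].c1coc([C:5]2=[CH:4]CCC2)n1`

A difluoromethyl group sits on C1 of the nitrile sulfide, and an oxazole ring sits on C5 of the cyclopentene, attached through the oxazole carbon that lies between its oxygen and its nitrogen. The reaction as drawn is `FC(F)[C:1]#[N+:8][S-:3].c1coc([C:5]2=[CH:4]CCC2)n1>>FC(F)[C:1]1=[N:8][S:3][C@H:4]2CCC[C@@:5]12c1ncco1`. The step drawn here, read from left to right, is a 1,3-dipolar cycloaddition of a nitrile sulfide to an alkene.

Two molecules stand on the reactant side. One is the nitrile sulfide, with the atom sequence C1, N8, S3: C1 is triple-bonded to N8, N8 carries a formal positive charge and S3 a formal negative charge. The other is the oxazole-substituted cyclopentene, a five-membered carbon ring whose one double bond is C5-C4; C4 bears one hydrogen and C5 bears none. One uncharged molecule stands on the product side, a fused bicycle. Its new five-membered ring contains C1, N8, S3, C4 and C5, and the original carbon ring shares the C5-C4 edge with it.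

The new bond C1-C5 forms between the nitrile carbon and the oxazole-bearing alkene carbon. The new bond S3-C4 forms between the sulfur and the alkene carbon that bears hydrogen. No drawn bond is lost outright. C5-C4 drops to a single bond, and C1-N8 is drawn as a double bond in the product. C5 now has four carbon neighbours: C1, C4, a ring methylene and the oxazole carbon. C4 has S3, C5, a ring methylene and its hydrogen. Sulfur is two-coordinate, bonded to N8 and C4. Both C4 and C5 are drawn as stereocentres with defined configuration.

The comparison is of electronic energies in the gas phase; each reaction energy is taken between the separate, relaxed molecules of the two sides; both levels are run on one set of geometries, from B3LYP-D3(BJ)/def2-SVP. For this step the calculation gives a reaction energy of -38.4 kcal/mol at B3LYP/def2-SVP and of -50.2 kcal/mol at B3LYP-D3(BJ)/def2-SVP; the shift is -11.8 kcal/mol. For this class (792 counted steps), the median shift is -10.1 kcal/mol, with eight of ten between -11.9 kcal/mol and -8.1 kcal/mol; this step, one of those counted, lies inside that span. With a further step of this class in hand, its reaction energy at B3LYP/def2-SVP less 10.1 kcal/mol stands for the one at B3LYP-D3(BJ)/def2-SVP, allowing 2.0 kcal/mol, that span's farthest reach from its median; that margin is on the change of level alone. This step by the rule: -38.4 kcal/mol less 10.1 kcal/mol comes to -48.5 kcal/mol; at B3LYP-D3(BJ)/def2-SVP the calculation gives -50.2 kcal/mol; the difference, 1.7 kcal/mol, is inside the margin. B3LYP-D3(BJ)/def2-SVP puts this step's reaction energy too high: on the same geometries ωB97M-V/def2-TZVP gives -58.3 kcal/mol.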